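Let us put the step on the board and read it slowly: `C[C@@H](c1c[c:2](=[O:3])[nH:4]c(N[C@H]2CCc3ccccc32)n1)n1ncc2ccccc2c1=O.[OH2:5]>>C[C@@H](c1c[c:2]([OH:3])[n:4]c(N[C@H]2CCc3ccccc32)n1)n1ncc2ccccc2c1=O.[OH2:5]`. On seeing these structures the forecaster thought that no heavy-atom bond would be made or broken, and that the only cost would be moving two protons and reorganising the ring's pi system.

What happens here is a proton shift from a nitrogen to the oxygen of the carbonyl group beside it, with water carrying the proton.

Let us go through the drawing atom by atom. The substrate carries H4 on the ring nitrogen N4, and C2, the neighbour of N4, bears the carbonyl oxygen O3. The water brings O5 with H5 on it. On the right of the arrow, the former H5 sits on O3, N4 bears no hydrogen, and the former H4 sits on O5. So O3-H5 forms and H4-O5 forms, N4-H4 breaks and H5-O5 breaks, and C2-O3 drops to a single bond.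

The forecaster saw the drawings, the bonds that change, the method and what was asked, and no number. We can follow its argument on the cost. The forecaster reasoned that the water bridge would allow nearly linear proton transfers. It thought that the exocyclic amino group would donate electrons into the ring and help the relay. The forecaster reasoned that the two partners would begin strongly bound to each other, and that part of this binding would have to be given up as charges separate. The forecaster argued that nothing would stabilise that charge separation in the gas phase. It also expected the two tautomers to lie close in energy. From these arguments the forecaster guessed a figure for the barrier.

Then we come to the picture of the transition state. The forecaster pictured a water gaining H4 and losing H5 at once. It expected the carbonyl oxygen to be a good base that pulls H5 substantially off the water. It expected the well-stretched N4-H4 to leave H4 close to bonded to O5. The forecaster guessed a length for each bond to O5, with H4-O5 slightly longer than H5-O5 because nitrogen should hold its proton fairly firmly.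

Now we turn to the calculation. The origin of both energies and geometries is a neural network potential, OrbMol v2. The potential imitates ωB97M-V/def2-TZVPD. Each electronic energy holds a correction from a small network taught on similar steps at the potential's target DFT level. Barriers count from the two partners' complex, in gas-phase electronic energy.

Across the equation we note a reaction energy that comes to 0.3 kcal/mol from start to end of the path, where the products stay together as one complex. And how high is the step? The computation finds a 15.0 kcal/mol barrier. The blind forecast of 14.0 kcal/mol for the barrier was 1.0 kcal/mol too low. Only one starting conformer and arrangement of the partners was followed.

Next we look at the atoms of the substrate, taking the nitrogen side and the oxygen side in turn. On the nitrogen side we write down N4-H4 at 1.02 Å at the path's start, and then N4-H4 at 1.23 Å at the transition state. On the oxygen side we write down O3-H5 at 0.98 Å at the path's product end, and then O3-H5 at 1.19 Å in the transition state.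

Before we go on, one convention for the board: GFN2-xTB supplied the bond orders, of Wiberg's kind. The substrate's side of the saddle point shows a bond order of 0.48 for N4-H4 at the saddle point and a bond order of 0.44 for O3-H5. Beside them we note a bond order of 1.34 for C2-O3. The water's side shows a bond order of 0.40 for H4-O5 and a bond order of 0.41 for H5-O5.

What remains are the distances around O5. For the proton that O5 gives up we have H5-O5 of length 0.98 Å at the path's start, and then H5-O5 at 1.24 Å at the transition state. The forecast of 1.20 Å for H5-O5 ended up 0.04 Å too short. For the proton that O5 takes up we have an H4-O5 distance of 0.98 Å at the path's end, and then H4-O5 at 1.27 Å at the saddle point. The forecast of 1.24 Å for H4-O5 came out 0.03 Å too short. The electronic energies include no zero-point energy, while a hydrogen moves in this step.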